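`n1c(-c2cc(ccc2)F)ccc2c(C(=O)NC3[CH2:6][N:4]([CH2:5]3)[C:2](=[O:7])[NH:1][CH3:3])cnc(N)c12`

I start at C2-N4, the bond that turns in this molecule: `n1c(-c2cc(ccc2)F)ccc2c(C(=O)NC3[CH2:6][N:4]([CH2:5]3)[C:2](=[O:7])[NH:1][CH3:3])cnc(N)c12`. The motion is a turn around the bond from carbon to nitrogen in a urea. I look at what hangs on each end of that bond. C2 carries O7 and N1. N1 carries a hydrogen and the methyl carbon C3. N4 sits in an azetidine ring, and C5 and C6 are its ring neighbours. OrbMol v2 (a neural network potential) provided both energies and geometries. I follow the ring round. C5 and C6 both lead to the ring carbon opposite N4. That carbon holds an amide nitrogen. The amide runs out to a fused pair of aromatic rings, each with a ring nitrogen. Those rings carry an amino group and a fluorophenyl group. All of that lies far from C2-N4, and I leave it aside for now.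

I write down what the drawing leaves open. Which ring carbon faces O7 at each end of the turn? Where do C5 and C6 go at the top? Does the bond itself change length there? Does N4 fold as the turn passes? Does the N1 side of C2 feel anything? Are the two ends really different? How much energy does the turn cost?

I take the torsions first. At the outset the torsion angle O7-C2-N4-C5 is about 145°, at the top 48°, at the finish about -20°. At the outset the torsion O7-C2-N4-C6 is about 20°, at the top -54°, at the finish about -145°. I set these angles side by side and picture the ring swinging past O7. C6 and C5 trade places: C6 is on the side of O7 at the outset, C5 at the finish. At the top both groups on N4 lean toward O7, one on each face of the carbonyl plane. Now I look at the bond itself. C2-N4 goes from 1.38 Å at the outset to 1.44 Å at the top and to 1.38 Å at the finish. Then I look at N4, with its bonds to C2, C5 and C6. The sum of the three bond angles at N4 reads about 320° at the top, against 341° at the outset and 341° at the finish. I move across C2 to the other nitrogen. C2-N1 runs from 1.37 Å through 1.35 Å at the top to 1.37 Å. The twist about N1-C2 (zero when flat) moves from about 10° through about 0° at the top to about 10°. I check the carbonyl as well. C2-O7 stays at 1.22 Å throughout. I note where the energy scale comes from. The potential aims to copy ωB97M-V in def2-TZVPD. Now I read the energies. Gas-phase electronic energy is meant, counted from the starting minimum. Getting from the outset to the top costs a 7.1 kcal/mol barrier. A single starting conformer stands behind the barrier. The end lies at 0.8 kcal/mol against the start, which counts as level. The drawing makes C6 and C5 equivalent: the two ends differ only in how the rest is folded. I add a last note about N4. Only one of the two paths over the top was computed.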